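Notes on one step, read off the drawing: `c12O[C@@](Cc3ccc(cc3)Cl)(Cc2cc(cc1)C(C)C)[C:1]([O-:3])=O.[CH2:4](C=C)[Br:6]>>C([CH2:4][O:3][C:1](=O)[C@]1(Oc2c(cc(C(C)C)cc2)C1)Cc1ccc(cc1)Cl)=C.[Br-:6]`. The substrate carries its formal negative charge on O3, one of the two oxygens on the carboxylate carbon C1. The other oxygen on C1 is the carbonyl oxygen, and it is a carbonyl oxygen in the product too. C1 is attached to a ring carbon with no hydrogen on it, and that ring carbon also bears the ring oxygen, a ring methylene and a chlorobenzyl group. The isopropyl group and the chlorine sit on aromatic rings, and neither is on a reacting atom or next to one. In the allyl bromide, C4 is a methylene carbon that bears Br6 and sits next to the vinyl group.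

O3-C4 forms and C4-Br6 breaks. On the product side, O3 is bonded to C4 in the allyl ester, and Br6 stands alone as bromide. In kind, the step is a halide displacement at carbon by a carboxylate.

How long are these two bonds at the transition state? For scale, the computation finds C4-Br6 at 1.98 Å in the path's first minimum and O3-C4 at 1.43 Å at the end of the path. The saddle point shows lengths of 2.06 Å for O3-C4 and 2.47 Å for C4-Br6 in the transition state.

How much bonding do those two distances carry? A convention for these notes: GFN2-xTB provided charges and Wiberg bond orders. The computed structure has a bond order of 0.28 for O3-C4 at the transition state beside a bond order of 0.48 for C4-Br6. O3 is also bonded to C1, and that bond is drawn single on both sides of the arrow. What does C1-O3 look like in the calculation? Here the saddle point has a bond order of 1.37 for C1-O3.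

Now the electrons: which partner gives them? The substrate has given up charge at the saddle point, and the allyl bromide has taken up charge at the saddle point.

Last question: how high is this step? For the energy, barriers start from the complex of the two partners, as gas-phase free energy (low modes treated after Grimme, 1 atm and 298 K), where nothing else is named. The source of both energies and geometries is OrbMol v2 (a neural network potential). This step comes with a barrier that comes to 15.4 kcal/mol. The path was followed from a single initial conformer. The potential was built to copy ωB97M-V in def2-TZVPD.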